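I start with what is drawn: `CC(C)/[CH:4]=[CH:3]/[CH2:5][B:2](C)C>>CC(C)[C@H:4]([B:2](C)C)[CH:3]=[CH2:5]`. C5 is a methylene end and it carries the dimethylboryl group through B2. C3 is the next carbon along, and it shares the double bond with C4. C4 carries a hydrogen and an isopropyl group. Boron has two methyl groups besides C5. On the right side B2 sits on C4, and the double bond lies between C3 and C5. As drawn, from left to right, this step is a 1,3-borotropic shift of an allylboron compound. I commit to the bond changes. B2-C4 forms. B2-C5 breaks. C3-C4 drops to a single bond. C5-C3 rises to a double bond.

I set down what one would expect from the structures alone. The forecaster pictured boron bridging C4 and C5 in a single migration. It reasoned that the empty orbital on boron would make the shift cheap. The forecaster guessed a figure for the barrier on that ground. The forecaster expected the move of boron to a secondary carbon to cost a little. It expected the terminal alkene to cost a little too. It reasoned that an uphill step should push the transition state toward the product side. The forecaster argued that the same empty orbital would couple the two boron-carbon interactions. It concluded that the two bonds would change together and that the transition state would be central. It expected the path to run in one smooth stage.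

Now I follow the path. Energies are given in electronic energy at B3LYP-D3(BJ)/def2-SVP in the gas phase, unless something else is named, and a barrier is counted from the minimum at the reactant end of the path. The bond orders are of Wiberg's kind, in the IAO basis. I watch B2 between C4 and C5. 51% into the stretch of the path in which the bonds change, the electronic energy at B3LYP-D3(BJ)/def2-SVP in the gas phase stands at 12.8 kcal/mol above the minimum at the reactant end of the path; B2-C4 is 2.01 Å long (bond order 0.41), B2-C5 is 1.69 Å long (0.75).

Where does the transition state lie? The transition state lies at 64% of the stretch of the path in which the bonds change. The blind forecast that the transition state would be central holds: the two forming and breaking bonds have made 56% of their change in bond order at the transition state, on average: by that measure (under 40% early, over 60% late) it is central; where it lies on the way, in per cent of the stretch, is another measure.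

Do the two boron-carbon bonds change together or one after the other? The blind forecast that the two bonds would change together along the path is left without a verdict here.

How high is the climb? The calculation gives a 12.0 kcal/mol barrier in electronic energy above the minimum at the reactant end of the path at ωB97M-V/def2-TZVP//B3LYP-D3(BJ)/def2-SVP in the gas phase. The path's own profile has a 14.5 kcal/mol barrier in electronic energy above the minimum at the reactant end of the path at B3LYP-D3(BJ)/def2-SVP in the gas phase. The blind forecast of 15.0 kcal/mol for the barrier in electronic energy above the minimum at the reactant end of the path at B3LYP-D3(BJ)/def2-SVP in the gas phase lies 0.5 kcal/mol over the calculated value and counts as a hit. As for the shape of the path, the blind forecast that the path would run in one stage holds: the path has a single stage.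

On the far side of the saddle I look at B2 again. 74% into the stretch of the path in which the bonds change, the electronic energy at B3LYP-D3(BJ)/def2-SVP in the gas phase stands at 13.1 kcal/mol above the minimum at the reactant end of the path; B2-C4 is 1.67 Å long (bond order 0.77), B2-C5 is 2.13 Å long (0.36). The point at 74% of that stretch is not the path's end: its energy stands 10.7 kcal/mol above the minimum at the product end of the path. The calculation finds a reaction energy in electronic energy between the minima at the two ends of the path at B3LYP-D3(BJ)/def2-SVP in the gas phase that comes to 2.4 kcal/mol.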